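`FC(F)[C:11]1=[CH:9][CH2:4][CH:7]=[CH:10][CH2:6]1`

Read the ring as drawn, and you find a difluoromethyl group on C11, with the ring methylene C6 right next to it, while the other ring methylene, C4, carries hydrogens alone. Here is the step: `FC(F)[C:11]1=[CH:9][CH2:4][CH:7]=[CH:10][CH2:6]1>>FC(F)[c:11]1[cH:9][cH:4][cH:7][cH:10][cH:6]1.[H][H]`. The step drawn here, read from left to right, is a loss of dihydrogen from a cyclohexa-1,4-diene to an arene.

What stands on the left? You have one molecule, a six-membered carbon ring with double bonds at C9-C11 and C7-C10. What stands on the right? You have two molecules, the arene and dihydrogen. Which bond is new? H4-H6 forms, and it joins H4 from C4 to H6 from C6. Which bonds are gone? H4-C4 breaks and C6-H6 breaks, leaving C4 and C6 with one hydrogen each on the product side. And the ring bonds? C4-C9, C4-C7, C11-C6 and C6-C10 gain double-bond character, while C9-C11 and C7-C10 lose double-bond character.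

A reaction energy here is the product side's energy less the reactant side's, taken between the separate, relaxed molecules of the two sides; energies, geometries and harmonic frequencies alike come from B3LYP-D3(BJ)/def2-SVP, gas phase; the class is one in which one molecule becomes two; 298.15 K, every species an ideal gas at 1 atm. In electronic energy the reaction energy is 0.7 kcal/mol, in free energy -13.5 kcal/mol: this step's correction comes to -14.2 kcal/mol. By itself the entropy term is -8.4 kcal/mol: each of the two products has translation and rotation of its own, where the one reactant had a single share; the rest of the correction, -5.8 kcal/mol, is zero-point energy and thermal enthalpy. Over all 8,144 computed steps in which one molecule becomes two, whatever their class, none larger than 24 non-hydrogen atoms, -15.1 kcal/mol is the median correction, and from -17.1 kcal/mol to -13.3 kcal/mol lie four in five; for a similar step of a class not counted here: take 15.1 kcal/mol off its electronic reaction energy; margin 2.0 kcal/mol. The margin is too narrow for some kinds of splitting, though, which take off about 18 kcal/mol. Within the class, over 117 counted steps, the correction has its median at -13.8 kcal/mol; -15.3 kcal/mol to -13.3 kcal/mol holds four of five; this step lies inside that range. To estimate the reaction energy in free energy of a further step of this class, take 13.8 kcal/mol off its electronic reaction energy and allow 1.5 kcal/mol, that range's farthest reach from its median; the margins told here describe the correction's spread, not the reaction energy's accuracy. On this step, by the count of molecules alone, 0.7 kcal/mol less 15.1 kcal/mol gives -14.4 kcal/mol, 0.9 kcal/mol from the computed -13.5 kcal/mol: inside the count's margin of 2.0 kcal/mol. The class's rule on this step: 0.7 kcal/mol less 13.8 kcal/mol gives -13.1 kcal/mol, 0.4 kcal/mol from the computed -13.5 kcal/mol, inside the class's margin of 1.5 kcal/mol; the nearer estimate is the class's.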